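The question is what the structures of the two channels open to `CC(=O)O` and `C=C` tell us, and what their transition states and barriers look like.

In `O=[C:1]([OH:10])[CH3:7]` the hydroxyl oxygen O10 sits on the carbonyl carbon C1, which also bears the carbonyl oxygen, and the methyl carbon C7, with its hydrogen H7, sits next to C1. The partner `[CH2:3]=[CH2:4]` is a plain double bond between C3 and C4, with only hydrogens on its carbons. In channel 2 the acid is labelled `C[C:1](=O)[OH:10]` and the alkene `C=[CH2:4]`, with H4 on C4. Both channels break C1-O10 and form O10-C4. They differ in the hydrogen.

Channel 1 is drawn as `O=[C:1]([OH:10])[CH3:7].[CH2:3]=[CH2:4]>>O=[C:1]=[CH2:7].[CH3:3][CH2:4][OH:10]`. Here C7-H7 breaks and H7-C3 forms, C7-C1 rises to a double bond and C4-C3 drops to a single bond. H7 lands on the alkene carbon that does not take O10. The products are `[CH2:7]=[C:1]=O` and `[CH3:3][CH2:4][OH:10]`. The reacting atoms H7, C7, C1, O10, C4 and C3 form a ring of six atoms at the transition state.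

Channel 2 is drawn as `C[C:1](=O)[OH:10].C=[CH2:4]>>C[CH:1]=O.C=[CH:4][OH:10]`. Here C4-H4 breaks and C1-H4 forms. H4 leaves the very carbon that takes O10, and the acid exchanges O10 for H4. The products are `C[CH:1]=O` and `C=[CH:4][OH:10]`. The reacting atoms C1, O10, C4 and H4 form a ring of four atoms at the transition state.

The forecaster reasoned that the decision would rest on the shape of the two transition states. In channel 1 it expected the neighbouring carbonyl group to acidify H7 slightly. It thought that a six-membered cycle would let the breaking and forming bonds line up with ease. In channel 2 it expected a strong and unpolarised bond to H4 to be the one that must break. It thought that the tight four-membered ring would give poor orbital overlap for the hydrogen shift and the new carbon-oxygen bond, and that no neighbouring group would stabilise the charge at C1. The forecaster expected that channel 1 would have the lower barrier, and it guessed a figure for the gap between the two.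

The energies are the RGD1 data set's own, at B3LYP-D3/TZVP; the set assigned each saddle point to its reaction with a trained classifier and reports no path followed from any of them at a DFT level; bond orders and charges are ours, at B3LYP-D3(BJ)/def2-SVP on the data set's geometries. For the energies that come next, energies are given in electronic energy at B3LYP-D3/TZVP in the gas phase, unless something else is named, and a barrier is counted from the separate reactants, each as the data set optimised it on its own.

On the two barriers, the blind forecast that channel 1 would have the lower barrier holds: the barrier in electronic energy at B3LYP-D3/TZVP in the gas phase (above the separate reactants, each as the data set optimised it on its own) on channel 1, 59.0 kcal/mol, is lower than that on channel 2, 87.1 kcal/mol. The blind forecast of 15.0 kcal/mol for the gap by which channel 1 would lie below the other, both barriers taken in electronic energy at B3LYP-D3/TZVP in the gas phase (above the separate reactants, each as the data set optimised it on its own), came out 13.1 kcal/mol too small.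

Put as a single difference, the barrier in electronic energy at B3LYP-D3/TZVP in the gas phase (above the separate reactants, each as the data set optimised it on its own) of channel 2 lies 28.1 kcal/mol above that of channel 1. No winner is named among these channels: the data set holds further channels from this reactant that are not told here.

Now the product sides: the reaction energy in electronic energy at B3LYP-D3/TZVP in the gas phase (between the molecules of the two sides, each as the data set optimised it on its own) on channel 1, 15.6 kcal/mol, and that on channel 2, 16.2 kcal/mol, are about the same.

For the saddle points themselves, the bond orders are of Wiberg's kind, in the IAO basis and the charges are IAO charges, at B3LYP-D3(BJ)/def2-SVP on the data set's geometries. The transition state is central in both channels.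

Within channel 1, the bonds to H7 can be set against those to O10: at the transition state of channel 1, H7-C3 is further along than O10-C4, and at the transition state of channel 1, C1-O10 is less advanced than C7-H7. The two remaining pairings run as follows: at the transition state of channel 1, C7-H7 is further along than O10-C4, and at the transition state of channel 1, C1-O10 is less advanced than H7-C3.

Channel 2 has its own pair of facts, both about the bond that C1 and O10 share in the reactant: at the transition state of channel 2, C1-O10 is further along than C1-H4, and C1-O10 is further along than C4-H4 at the transition state of channel 2.

A further measure sets the two rings side by side: the synchronicity at the transition state of channel 1, 0.72, is smaller than that at the transition state of channel 2, 0.84.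

The breaking bond C1-O10 carries charge at both its ends, and channel 1 has 0.45 e on C1 at the transition state of channel 1 and -0.43 e on O10. Channel 2 has 0.43 e on C1 at the transition state of channel 2 and -0.50 e on O10. For the hydrogen that changes partners, channel 1 has 0.18 e on H7 at the transition state of channel 1, and channel 2 has 0.08 e on H4 at the transition state of channel 2.

Taking the four forming and breaking bonds as one group, the mean share of their change in bond order that the four forming and breaking bonds have made at the transition state of channel 2, 44%, is smaller than that at the transition state of channel 1, 55%.

How do this mean share and the barrier go together in the pair?

In this pair the lower barrier in electronic energy at B3LYP-D3/TZVP in the gas phase goes with the larger mean share of their change in bond order that the four forming and breaking bonds have made at the transition state.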